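`CC(=O)OC[N+:9]([BH-:8](C)C)=[CH2:6]>>CC(=O)OC[N:9]([B:8](C)C)[CH3:6]`

`C[BH-:8](C)[N+:9](Cc1ccccc1)=[CH2:6]>>C[B:8](C)[N:9](Cc1ccccc1)[CH3:6]`

As drawn, from left to right, either reaction is a hydride shift from boron to carbon in the Lewis adduct of a borane and an imine.

The acetoxymethyl member and the benzyl member share the same reacting core. B8 holds two methyl groups and the hydrogen H8, and it is bonded to N9. N9 is joined by a double bond to the terminal methylene carbon C6. As drawn, N9 bears the formal positive charge and B8 the formal negative charge. The same changes take place in both reactions: the H8-C6 bond forms, the B8-H8 bond breaks, and C6-N9 drops to a single bond.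

One group differs, the one on N9. In the acetoxymethyl member, N9 carries a methylene carbon bonded to the oxygen of an acetate ester. In the benzyl member, N9 carries a methylene carbon bonded to a phenyl ring. Either group sits on N9 itself, an end of the C6-N9 bond and the direct neighbour of both C6 and B8.

In each product, C6 is a methyl group on N9, and B8 has three neighbours: its two methyl groups and N9. Neither atom bears a formal charge. The acetoxymethyl member gives `CB(C)N(C)COC(C)=O`, and the benzyl member gives `CB(C)N(C)Cc1ccccc1`.

Gaps of 1.0 kcal/mol or less are left uncalled; the barriers are told in electronic energy, in the gas phase; the two barriers have one kind of zero: the reactant at its lowest located minimum; one set of geometries, from B3LYP-D3(BJ)/def2-SVP, serves both levels.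

At M06-2X/def2-TZVP the calculation gives 25.2 kcal/mol for the acetoxymethyl member and 28.7 kcal/mol for the benzyl member: the two lie 3.5 kcal/mol apart, and the acetoxymethyl member has the lower barrier.

For the acetoxymethyl member the barrier at ωB97M-V/def2-TZVP is 24.2 kcal/mol, for the benzyl member it is 27.9 kcal/mol; the gap is 3.7 kcal/mol, and the lower barrier is the acetoxymethyl member's.

Between M06-2X/def2-TZVP and ωB97M-V/def2-TZVP the two barriers move by -1.0 kcal/mol (the acetoxymethyl member) and -0.8 kcal/mol (the benzyl member); the benzyl member's barrier less the acetoxymethyl member's makes a gap of +3.5 kcal/mol before the change and of +3.7 kcal/mol after, a move of 0.2 kcal/mol.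

Over 115 counted pairs, made of 80 reactions of this class, barriers move by 0.5 kcal/mol in the median, gaps by 0.4 kcal/mol, each taken without its sign; in eight of ten pairs the gap moves by 0.8 kcal/mol at most; of the 73 pairs whose gap is called at M06-2X/def2-TZVP, the order is kept at ωB97M-V/def2-TZVP by 70, turned round by none and too close to call for 3; the count holds this pair too.

For a further pair of this class, the gap at M06-2X/def2-TZVP stands for the gap at ωB97M-V/def2-TZVP, give or take 0.8 kcal/mol in eight cases of ten; a single barrier moves further, though by less than twice as much: 0.5 kcal/mol in the median against 0.4 kcal/mol; what is counted is how the change of level carries through a pair, not the error of either level.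

With 0.2 kcal/mol, the move of this pair's gap lies within the 0.8 kcal/mol that eight of ten keep; and the order stands: the lower barrier is the acetoxymethyl member's at M06-2X/def2-TZVP and at ωB97M-V/def2-TZVP.

How often such an estimate holds was counted on some computed cases of the class; for further cases it may hold less often.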